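`CC[n:5]1[n:9][c:6](-c2ccco2)[o:1][c:4]1=O`

Question: which bonds change in this step, between which atoms, and what barrier does the calculation give for it? An ethyl group stands on N5 and a furan ring, bound through the carbon next to its oxygen, stands on C6, in the step `CC[n:5]1[n:9][c:6](-c2ccco2)[o:1][c:4]1=O>>CC[N-:5][N+:9]#[C:6]c1ccco1.O=[C:4]=[O:1]`. As drawn, from left to right, this step is a loss of carbon dioxide from a 1,3,4-oxadiazol-2(3H)-one to a nitrile imine. The five-membered ring of the reactant runs N5, N9, C6, O1, C4 and back to N5, and C4 also carries a carbonyl oxygen outside the ring. Two bonds break: C6-O1 and N5-C4. C4 stays bonded to O1 and to the carbonyl oxygen, and C4-O1 rises to a double bond, which gives the small product `O=C=O`. The other product is `CC[N-:5][N+:9]#[C:6]c1ccco1`, in which the atoms N5, N9 and C6 form an open chain. N5 has two neighbours there, its ethyl carbon and N9, and bears a negative formal charge. N9 bears a positive formal charge. C6-N9 is drawn as a triple bond, and the only other neighbour of C6 is the furan carbon. Each barrier stands above the reactant at its lowest located minimum; barriers are told in electronic energy, at B3LYP-D3(BJ)/def2-SVP; nothing was optimised in a solvent model: the gas-phase geometries are kept, and the energy in such a model is computed on them as they are. The barrier of this step is 46.3 kcal/mol in a conductor-like polarizable continuum model of acetonitrile, 47.1 kcal/mol in the SMD (solvation model based on density) continuum model of acetonitrile; that makes a shift of +0.8 kcal/mol. Taking the 111 counted steps of the class together, the same change of model shifts the barrier by +0.5 kcal/mol in the median, and by +0.2 kcal/mol to +0.8 kcal/mol in eight of ten; this step is one of the counted; it lies at the upper edge of that span. With a further step of the class in view, the class's rule gives that step's barrier in the SMD model of acetonitrile as the one in the conductor-like model of acetonitrile plus 0.5 kcal/mol, the margin being 0.3 kcal/mol (so far does the span reach from its median); no error of a continuum model is in that margin, only the spread of the shift; more than half of the median shift is margin here (0.3 kcal/mol of 0.5 kcal/mol): the direction carries to a further step, the size much less so. This step's barrier by the rule is 46.3 kcal/mol plus 0.5 kcal/mol, which is 46.8 kcal/mol; the barrier computed in the SMD model of acetonitrile is 47.1 kcal/mol, and that leaves 0.3 kcal/mol, inside the margin; without the 0.5 kcal/mol of the rule the gap is 0.8 kcal/mol.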